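Bonds made and broken in `C[N+:6]([BH3-:3])=[C:4](C1OCCO1)C1OCCO1>>C[N:6]([BH2:3])[CH:4](C1OCCO1)C1OCCO1`: H3-C4 is made, B3-H3 is broken. As drawn, from left to right, this step is a hydride shift from boron to carbon in the Lewis adduct of a borane and an imine. The step starts from the Lewis adduct of the borane and the imine, and the B-N bond stays; the saddle point and the path are computed here for that adduct alone, in the gas phase.

Left side, `[BH3-:3][N+:6](C)=[C:4](C1OCCO1)C1OCCO1`. N6 carries the formal plus charge and B3 the formal minus charge. N6 bears a methyl group and holds B3 by a single bond and C4 by a double bond. B3 carries three hydrogens, H3 among them. C4 bears two identical five-membered rings, each with two oxygens linked by a two-carbon bridge, and each joined to C4 through the carbon between those oxygens. That ring carbon carries one hydrogen.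

Right side, `[BH2:3][N:6](C)[CH:4](C1OCCO1)C1OCCO1`. The formal charges are gone. C4-N6 drops to a single bond. C4 has four neighbours: the former H3, N6 and the two ring carbons. B3 has three neighbours: two hydrogens and N6. N6 also has three: the methyl carbon, B3 and C4.

The structures are the gas-phase ones throughout, and a solvent model is laid on them in single-point calculations; one level serves throughout, B3LYP-D3(BJ)/def2-SVP, and the energies are electronic; barriers are heights above the reactant at its lowest located minimum. In the gas phase this step's barrier is 24.9 kcal/mol; in a conductor-like polarizable continuum model of toluene it is 26.6 kcal/mol, a shift of +1.7 kcal/mol with the change of medium. Taking the 108 counted steps of the class together, the shifts centre on a median of +1.4 kcal/mol, with eight of ten inside +1.0 kcal/mol to +1.8 kcal/mol; this step belongs to those counted and lies within that span. When a further step of the class is taken up, add 1.4 kcal/mol to the value in the gas phase, and the result estimates that step's barrier in the conductor-like model of toluene; the margin on that is 0.4 kcal/mol, the span's greatest distance from the median; the margin speaks of the shift alone and leaves open whether the continuum model is right. For the step at hand, 24.9 kcal/mol plus 1.4 kcal/mol gives 26.3 kcal/mol; the calculation in the conductor-like model of toluene gives 26.6 kcal/mol, a distance of 0.3 kcal/mol, inside the margin; the barrier in the gas phase, left as it is, lies 1.7 kcal/mol from the value computed in the conductor-like model of toluene.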